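`C[C:3]#[C:8]C.COC(OC)[S:4][OH:6]>>COC(OC)[S@@:4](/[C:8](C)=[CH:3]/C)=[O:6]`

`C[C:3]#[C:8]C.Fc1c(F)c(F)c([S:4][OH:6])c(F)c1F>>C/[CH:3]=[C:8](\C)[S@:4](c1c(F)c(F)c(F)c(F)c1F)=[O:6]`

The pair shown is made of two reactions of a single class: each time, from left to right as drawn, a syn addition of a sulfenic acid to an alkyne over five centres, giving the vinyl sulfoxide.

Same in both: the left-hand side holds one alkyne, with C3 and C8 joined by a triple bond and a methyl group on each of them. Beside it stands a sulfenic acid, where S4 bears O6 and O6 bears H6. The right-hand side is one molecule each time, a vinyl sulfoxide. The bond changes are identical for the two reactions: C3-H6 forms, C8-S4 forms, O6-H6 breaks. C3-C8 drops to a double bond. The link between sulfur and oxygen is drawn single on the left and double on the right.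

Now the one thing that differs: the group on S4. In the dimethoxymethyl member it is a carbon bearing one hydrogen and two methoxy groups, and that carbon is bound to S4. In the pentafluorophenyl member it is a benzene ring with fluorine on all five remaining ring positions, and one ring carbon is bound to S4. Either way the group stands directly on an atom whose bonds change, on both sides of the arrow: beside O6 on the left, beside O6 and C8 on the right.

Either member's reaction energy is a difference between the separate, relaxed molecules of the two sides: right-hand side less left-hand side; structures are not part of the comparison: reactants and products are the gas-phase ones in both media; neither the kind of energy nor the level changes: each number is an electronic reaction energy at B3LYP-D3(BJ)/def2-SVP; reaction energies are ranked with their signs, the more negative being the lower, and not ranked at 1.0 kcal/mol or less apart.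

For the reaction energy in the gas phase the calculation returns -23.1 kcal/mol for the dimethoxymethyl member and -19.3 kcal/mol for the pentafluorophenyl member; the difference comes to 3.8 kcal/mol, and the lower value belongs to the dimethoxymethyl member.

The dimethoxymethyl member's reaction energy in a conductor-like polarizable continuum model of toluene amounts to -21.9 kcal/mol, the pentafluorophenyl member's to -19.1 kcal/mol: a difference of 2.8 kcal/mol, and the dimethoxymethyl member lies lower.

On paper, the pentafluorophenyl member's reaction forwards and the dimethoxymethyl member's backwards add up to an exchange, whose energy is the pentafluorophenyl member's reaction energy less the dimethoxymethyl member's.

From the gas phase to the conductor-like model of toluene, +1.2 kcal/mol is the shift of the dimethoxymethyl member's reaction energy and +0.2 kcal/mol that of the pentafluorophenyl member's; with its sign, the difference is +3.8 kcal/mol before and +2.8 kcal/mol after the change, 1.0 kcal/mol apart.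

Within the class (279 counted pairs from 200 reactions), a pair's difference changes by a median of 0.3 kcal/mol, against 0.6 kcal/mol for a reaction energy alone, both as sizes; in eight pairs out of ten the change is 0.5 kcal/mol or less; 191 pairs can be ranked in the gas phase, and in the conductor-like model of toluene the ranking is unchanged in 181, reversed in none and lost, as too close, in 10; this pair is one of the pairs counted for the class.

For a pair of the class that was not counted, no correction is applied: the difference in the gas phase is taken over in the conductor-like model of toluene, and eight times out of ten that misses by 0.5 kcal/mol or less; the lower member stays the lower in 181 of 191 pairs that can be ranked; for a single reaction energy the median shift is 0.6 kcal/mol: at least twice a difference's 0.3 kcal/mol; the counts compare one setting with the other and give no verdict on the continuum model.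

For this pair the rule is off by 1.0 kcal/mol, a miss outside the 0.5 kcal/mol that covers eight pairs in ten; the ranking is the same both times: the dimethoxymethyl member lies lower in the gas phase and in the conductor-like model of toluene.

How often such an estimate holds was counted on some computed cases of the class; for further cases it may hold less often.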